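What struck the forecaster first, looking at nothing but the structures? Start from the same drawing: `C[C:5](=[O:6])[CH:7]=[C:4]=[O:10].COC(OC)[CH:2]=[O:9]>>COC(OC)[C@H:2]1[O:6][C:5](C)=[CH:7][C:4](=[O:10])[O:9]1`. The step drawn here, read from left to right, is a [4+2] cycloaddition of an alpha-oxoketene with a carbonyl compound to a 1,3-dioxin-4-one. Partner A is `C[C:5](=[O:6])[CH:7]=[C:4]=[O:10]`, which bears C4, C5, O6, C7 and O10, and partner B is `COC([CH:2]=[O:9])OC`, which bears C2 and O9.

Read the drawing with me. Partner A has a methyl ketone at C5, and C7 links that carbon to C4, the central carbon of a ketene. Partner B is an aldehyde, with O9 doubly bonded to C2 and a dimethoxymethyl group on that same carbon. Two bonds form, O6-C2 and C4-O9. C5-C7 gains double-bond character, while O6-C5, C7-C4 and C2-O9 each drop to a single bond. The product holds a six-membered ring.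

The forecaster pictured partner A as a four-atom unit running through O6, C5, C7 and C4. It reasoned that the carbonyl of partner B would supply the other two atoms. What about C4? The forecaster thought C4 highly electrophilic because of its place between the cumulated carbonyl and the conjugated enone. It reasoned that a lone pair on O9 could reach the in-plane orbitals of C4 without twisting, and that this would spare the step a heavy cost. The dimethoxymethyl group was thought to sharpen C2 for the attack of O6 and to dull O9 slightly. The forecaster expected that balance to push the barrier up somewhat.

And the shape of the saddle point? The forecaster reasoned that the attack of O9 on C4 would be the leading interaction. It expected C4-O9 to be well on at that point, while O6-C2 should remain long with C2 still nearly planar. It concluded that one bond far along, the other hardly begun and an exothermic ring closure would add up to a central transition state.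

Now you open the calculation, and the energies need their ground rules: barriers are counted from the separated molecules; unless something else is named they are given in electronic energy, in the gas phase, at ωB97M-V/def2-TZVP//B3LYP-D3(BJ)/def2-SVP. The step as a whole carries a reaction energy in electronic energy between the separate, relaxed molecules of the two sides at ωB97M-V/def2-TZVP//B3LYP-D3(BJ)/def2-SVP in the gas phase that comes to -33.3 kcal/mol. What does each molecule pay on the way to the saddle point? The electronic distortion energy of partner A at B3LYP-D3(BJ)/def2-SVP in the gas phase, 10.0 kcal/mol, is larger than that of partner B, 3.2 kcal/mol. Against that bill stands an electronic interaction energy of -15.6 kcal/mol between the two distorted partners at the transition state at B3LYP-D3(BJ)/def2-SVP in the gas phase. And how high is the barrier itself? You find a 3.0 kcal/mol barrier in electronic energy above the separated molecules at ωB97M-V/def2-TZVP//B3LYP-D3(BJ)/def2-SVP in the gas phase. The blind forecast of 14.0 kcal/mol for the barrier in electronic energy above the separated molecules at ωB97M-V/def2-TZVP//B3LYP-D3(BJ)/def2-SVP in the gas phase was 11.0 kcal/mol too high.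

Turn next to the geometry, starting with the bond from O6 to C2. The optimised structure has an O6-C2 distance of 2.19 Å at the transition state. The forecast of 2.30 Å for O6-C2 was 0.11 Å too long, which counts as a hit. For comparison, the path finishes with an O6-C2 distance of 1.42 Å at the product end of the path. What of the other new bond? Here the saddle point shows a C4-O9 distance of 2.15 Å at the transition state, and the forecast of 1.70 Å for C4-O9 was 0.45 Å too short. The path closes with a C4-O9 distance of 1.39 Å at the product end of the path.

Lengths are one measure, and the bonding is another. The bond orders are of Wiberg's kind, in the IAO basis and the charges are IAO charges, at B3LYP-D3(BJ)/def2-SVP. The two new bonds show a bond order of 0.16 for O6-C2 at the transition state and a bond order of 0.17 for C4-O9. Within partner A you then read a bond order of 1.16 for C5-C7, a bond order of 1.67 for O6-C5 and a bond order of 1.50 for C7-C4. The same structure carries a bond order of 2.07 for C4-O10 and, on partner B, a bond order of 1.74 for C2-O9.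

What are the two oxygens doing meanwhile? The path opens with O9 with a charge of -0.36 e at the reactant end of the path and arrives at O9 with a charge of -0.40 e at the transition state. On partner A it opens with O6 with a charge of -0.47 e at the reactant end of the path and arrives at O6 with a charge of -0.43 e at the transition state.

Last question: how far has the saddle point come along the way to the product? O6-C2 has covered 17% of the way to its product bond order, and C4-O9 has covered 17% of the way to its product bond order. At the transition state, C4-O9 and O6-C2 are about equally far along. The two forming bonds have made 17% of their change in bond order on average at the transition state. The blind forecast that the transition state would be central does not hold: the transition state is early.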